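Let us read the bonds that change straight off the drawing: `O=C[c:6]1[cH:3][cH:7]o[cH:5]1.C1CC1[CH:9]=[O:8]>>O=C[C:6]1=[CH:3][C@@H:7]2O[C@H:5]1[C@@H:9](C1CC1)[O:8]2`. We have a furan ring that carries a formyl group, and cyclopropanecarbaldehyde beside it. Two bonds form, C5-C9 and C7-O8, and they tie the aldehyde's carbonyl group across the furan into an oxygen-bridged bicycle. The reacting atoms make a ring of six at the exo transition state. For the starting point we keep in mind that at the reactant end of the path the two partners lie side by side in one complex.

Bond by bond, the Wiberg order (IAO basis, at B3LYP-D3(BJ)/def2-SVP) at the reactant end of the path, then at the transition state, then at the product end: C5-C9 0.01, 0.59, 0.94; C7-O8 0.00, 0.37, 0.92; C6-C3 1.21, 1.52, 1.77; C5-C6 1.51, 1.15, 0.97; C3-C7 1.66, 1.24, 0.97; C9-O8 1.88, 1.32, 0.94.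

C5-C9 joins the furan carbon next to the formyl-bearing position to the carbonyl carbon of the cyclopropyl aldehyde, while C7-O8 joins the other carbon beside the ring oxygen to the carbonyl oxygen. In the calculation, of the bonds that form or break, C5-C9, which forms, has come furthest at the transition state, 63% of its change in bond order, and C7-O8, which forms, least, 40%. A synchronicity of 1 would mean that the bonds that form or break (C5-C9 and C7-O8) have all gone through the same share of their change in bond order at the transition state; it is 0.78, and the bonds that only change their order are not counted in it.

Again reactant end, transition state, product end of the path: the labelled atoms' IAO charges, at B3LYP-D3(BJ)/def2-SVP, in e: C5 0.07, 0.05, 0.07; C6 -0.12, -0.05, -0.06; C3 -0.19, -0.15, -0.13; C7 0.03, 0.18, 0.26; C9 0.27, 0.13, 0.08; O8 -0.40, -0.47, -0.41.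

C9 is the carbonyl carbon of the aldehyde, with the cyclopropyl ring on one side and O8 on the other, and we find that on the way to the transition state C9 has become more negative by 0.14 e: the largest such shift among the labelled atoms. C7 is the furan carbon that sits between the ring oxygen and C3, on the side away from the formyl group, and for this atom on the way to the transition state C7 has become more positive by 0.15 e: the largest such shift among the labelled atoms.

The Wiberg orders of an atom's own changing bonds, summed at the reactant end of the path, then at the transition state, then at the product end: C9 (C5-C9 and C9-O8): 1.89, 1.91, 1.88, with less than 0.10 between the three; C7 (C7-O8 and C3-C7): 1.66, 1.61, 1.89, with a value at the transition state that is neither its lowest nor its highest by as much as 0.10.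

For the climb of furan and aldehyde to this saddle point the computed result is a barrier in electronic energy above the separated molecules at ωB97M-V/def2-TZVP//B3LYP-D3(BJ)/def2-SVP in the gas phase that comes to 29.1 kcal/mol.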